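Let me work through this from the drawings. I look at `C[C:3]1=[CH:2][C:6](=O)[C@H:7]1c1cccnc1` and `C[C:3]1=[CH:2][C:6](=O)[C@@H:7]1CC(C)C`. Each is a four-membered ring with one carbonyl group in it. The ring atoms are C2, C3, C6 and C7. C3 carries a methyl group and is double-bonded to C2. C6 carries the carbonyl oxygen. C7 joins C3 to C6, and it carries one hydrogen and the group that varies. That group is 3-pyridyl in one member and isobutyl in the other. The 3-pyridyl group is a six-membered ring with one nitrogen. The isobutyl group is a chain whose branch point stands one carbon away from C7.

Now the step itself, drawn here for the 3-pyridyl member: `C[C:3]1=[CH:2][C:6](=O)[C@H:7]1c1cccnc1>>C/[C:3]([CH:2]=[C:6]=O)=[CH:7]\c1cccnc1`. C6-C7 breaks and the ring opens. C3-C7 rises to a double bond. C6-C2 rises to a double bond. C2-C3 drops to a single bond. The varied group therefore sits directly on an atom that loses a bond.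

What would such a group do? The forecaster reasoned that an orbital would develop on C7 from the breaking bond. It reasoned that a group able to overlap with this orbital would help the transition state and would gain nothing in the reactant. The forecaster expected the pyridyl ring to line up with the forming double bond and spread the charge building on C7. The forecaster judged that the isobutyl chain would offer no true pi conjugation. The forecaster expected the 3-pyridyl member to have the lower barrier. It also guessed a size for the gap between the two barriers.

The level is ωB97M-V/def2-TZVP//B3LYP-D3(BJ)/def2-SVP in the gas phase and the energies are given in electronic energy, unless something else is named; a barrier is counted from the minimum at the reactant end of the path. Now the two barriers. The blind forecast that the 3-pyridyl member would have the lower barrier holds: the barrier in electronic energy above the minimum at the reactant end of the path at ωB97M-V/def2-TZVP//B3LYP-D3(BJ)/def2-SVP in the gas phase for the 3-pyridyl member, 24.9 kcal/mol, is lower than that for the isobutyl member, 27.3 kcal/mol. On the size of the gap, the blind forecast of 3.0 kcal/mol for the gap by which the 3-pyridyl member would lie below the other, both barriers taken in electronic energy above the minimum at the reactant end of the path at ωB97M-V/def2-TZVP//B3LYP-D3(BJ)/def2-SVP in the gas phase, came out 0.6 kcal/mol too large, which counts as a hit. Set side by side, the barrier in electronic energy above the minimum at the reactant end of the path at ωB97M-V/def2-TZVP//B3LYP-D3(BJ)/def2-SVP in the gas phase of the 3-pyridyl member lies 2.4 kcal/mol below that of the isobutyl member.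

I turn to the two transition states. The group sits on C7. The bond to ask about next is C6-C7, along with the charges on its two carbons. By bond order is meant the Wiberg bond order in the IAO basis, by charge the IAO charge, at B3LYP-D3(BJ)/def2-SVP. The two members are about the same in the C6-C7 distance and the charge on C6, all at the transition state. On C7 itself the calculation has a charge of -0.24 e on C7 at the transition state of the 3-pyridyl member, beside a charge of -0.22 e on C7 at the transition state of the isobutyl member.

Where does the saddle point lie along the path? The transition state is central in both members.

Now the end of the step. The reaction energy in electronic energy between the minima at the two ends of the path at ωB97M-V/def2-TZVP//B3LYP-D3(BJ)/def2-SVP in the gas phase for the isobutyl member, 1.3 kcal/mol, and that for the 3-pyridyl member, 1.0 kcal/mol, are about the same.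

One more pair of barriers remains. The 3-pyridyl member has a 20.6 kcal/mol barrier in electronic energy above the minimum at the reactant end of the path at B3LYP-D3(BJ)/def2-SVP in the gas phase for the 3-pyridyl member. The isobutyl member has a 24.5 kcal/mol barrier in electronic energy above the minimum at the reactant end of the path at B3LYP-D3(BJ)/def2-SVP in the gas phase for the isobutyl member.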